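Which bonds have to be made and which broken between the labelled atoms of `C/[N+:7]([CH2-:8])=[CH:6]\C#N.CO[C:3](C)=[CH2:4]>>CO[C@@:3]1(C)[CH2:8][N:7](C)[C@@H:6](C#N)[CH2:4]1`, and what is each molecule on the two sides?

The step drawn here, read from left to right, is a 1,3-dipolar cycloaddition of an azomethine ylide to an alkene.

C6-C4 and C8-C3 are the two new bonds, and no pair of bonded atoms is separated. C4-C3, the double bond of the alkene, drops to a single bond. The azomethine ylide `[CH2-:8]/[N+:7](C)=[CH:6]/C#N` has the chain C6, N7, C8. N7 carries the formal positive charge, a methyl group and a double bond to C6, while C8 is a methylene end with the formal negative charge. C6 bears one hydrogen and the cyano group. The alkene `[CH2:4]=[C:3](C)OC` has two different ends: C4 is a bare methylene end, and C3 carries a methoxy group and a methyl group. The product `CO[C@:3]1(C)[CH2:4][C@H:6](C#N)[N:7](C)[CH2:8]1` is a neutral, saturated five-membered ring with one nitrogen atom in it. N7 there has three single bonds and no formal charge, and C8 has no formal charge either. C3 and C6 are drawn there as stereocentres, each with the configuration given in the structure.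

One set of geometries, optimised at B3LYP-D3(BJ)/def2-SVP, serves both levels; electronic energies in the gas phase are used throughout; reaction energies are differences between the separate, relaxed molecules of the two sides. This step's reaction energy is -50.3 kcal/mol at B3LYP-D3(BJ)/def2-SVP and -44.1 kcal/mol at B3LYP-D3(BJ)/def2-TZVP, a shift of +6.2 kcal/mol. In this class, with 449 steps counted, the shift has its median at +6.7 kcal/mol; +5.9 kcal/mol to +8.0 kcal/mol holds eight of ten; this step is among those counted and lies inside that span. Given a further step of the class, its reaction energy at B3LYP-D3(BJ)/def2-SVP plus 6.7 kcal/mol stands for the one at B3LYP-D3(BJ)/def2-TZVP, give or take 1.3 kcal/mol, as far as that span reaches from the median; that margin is on the change of level alone. For this step the rule yields -50.3 kcal/mol plus 6.7 kcal/mol, that is -43.6 kcal/mol; the calculation at B3LYP-D3(BJ)/def2-TZVP has -44.1 kcal/mol, 0.5 kcal/mol away, inside the margin. This step's reaction energy is better taken from ωB97M-V/def2-TZVP, which on the same geometries gives -58.5 kcal/mol.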